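Start with `COC(=O)[c:7]1[n:9][n:1][cH:5][n:6][n:10]1.C[Si](C)(C)[C:2]#[CH:11]>>COC(=O)[C@:7]12[N:9]=[N:1][C@H:5]([N:6]=[N:10]1)[C:2]([Si](C)(C)C)=[CH:11]2` and look at what sits on the reacting atoms. The ring on the left has six atoms, four of them nitrogen. C7 carries the ester group and C5 carries a hydrogen. N9 and N1 link these two carbons on one side, N10 and N6 on the other. In the alkyne, C2 carries the trimethylsilyl group and C11 carries a hydrogen. Which bonds must form? C7-C11 forms and C5-C2 forms. What else changes? N9-N1 rises to a double bond, N10-N6 rises to a double bond, and C2 and C11 end up joined by a double bond.

The step drawn here, read from left to right, is a Diels-Alder reaction of an azine with an alkyne.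

What would you expect from the structures? The forecaster reasoned that the ester group on C7 would make the ring a better acceptor. It reasoned that the trimethylsilyl group would neither activate the alkyne strongly nor shut it down. It thought an alkyne would be a stiffer and less polarizable partner than an alkene. The forecaster expected a barrier above that of a doubly activated ring and below that of the parent system. The forecaster reasoned that two strong sigma bonds would be made at the expense of one alkyne pi bond and the ring's delocalization. It judged that delocalization to be weak. It expected the bicyclic frame to trim the energy released. The forecaster expected a clearly downhill adduct on the electronic surface.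

So how high is the barrier? Unless something else is named, an energy here is an electronic energy at ωB97M-V/def2-TZVP on geometries from B3LYP-D3(BJ)/def2-SVP in the gas phase and a barrier is counted from the separated molecules. The calculation gives a barrier of 11.8 kcal/mol above the separated molecules, in electronic energy at ωB97M-V/def2-TZVP//B3LYP-D3(BJ)/def2-SVP in the gas phase. The blind forecast of 17.0 kcal/mol for the barrier in electronic energy above the separated molecules at ωB97M-V/def2-TZVP//B3LYP-D3(BJ)/def2-SVP in the gas phase lies 5.2 kcal/mol over the calculated value.

Now change the kind of energy. With zero-point energy you reach a barrier of 12.7 kcal/mol above the separated molecules, in electronic energy with zero-point energy at ωB97M-V/def2-TZVP//B3LYP-D3(BJ)/def2-SVP in the gas phase. The enthalpy of activation is the enthalpy difference between the saddle point and the starting molecules, which puts the thermal energy of motion on top of the electronic and zero-point terms. For that quantity you find a barrier of 12.2 kcal/mol above the separated molecules, in enthalpy at ωB97M-V/def2-TZVP//B3LYP-D3(BJ)/def2-SVP in the gas phase. Free energy then brings a barrier of 25.4 kcal/mol above the separated molecules, in free energy (harmonic, 1 atm) at ωB97M-V/def2-TZVP//B3LYP-D3(BJ)/def2-SVP in the gas phase. What happens to the low modes? Treated after Grimme, they give a barrier of 26.4 kcal/mol above the separated molecules, in free energy (low modes after Grimme, 1 atm) at ωB97M-V/def2-TZVP//B3LYP-D3(BJ)/def2-SVP in the gas phase. And the standard state? Its change brings a barrier of 23.5 kcal/mol above the separated molecules, in free energy (harmonic, 1 M) at ωB97M-V/def2-TZVP//B3LYP-D3(BJ)/def2-SVP in the gas phase. With both changes you read a barrier of 24.5 kcal/mol above the separated molecules, in free energy (low modes after Grimme, 1 M) at ωB97M-V/def2-TZVP//B3LYP-D3(BJ)/def2-SVP in the gas phase.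

From where do you count? Up to now the zero has been the separated molecules. The complex of the two partners offers another zero, and from it you read a barrier of 19.7 kcal/mol above the complex of the two partners, in electronic energy at ωB97M-V/def2-TZVP//B3LYP-D3(BJ)/def2-SVP in the gas phase. In free energy the same zero gives a barrier of 21.1 kcal/mol above the complex of the two partners, in free energy (harmonic, 1 M) at ωB97M-V/def2-TZVP//B3LYP-D3(BJ)/def2-SVP in the gas phase. How far apart do the two zeros lie? Counted from the complex of the two partners the barrier in electronic energy at B3LYP-D3(BJ)/def2-SVP in the gas phase is 11.4 kcal/mol higher than counted from the separated molecules. One caution: in a basis of this size each partner borrows the other's basis functions once the two are close, which lowers the complex and the transition state by a few kcal/mol against the separated molecules (basis-set superposition).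

Where does the step lead? The path shows a reaction energy that comes to -29.8 kcal/mol between the minima at the two ends of the path, in electronic energy at B3LYP-D3(BJ)/def2-SVP in the gas phase. The step delivers a reaction energy that comes to -31.6 kcal/mol between the minima at the two ends of the path, in electronic energy at ωB97M-V/def2-TZVP//B3LYP-D3(BJ)/def2-SVP in the gas phase. The calculation also finds a reaction energy that comes to -39.4 kcal/mol between the separate, relaxed molecules of the two sides, in electronic energy at ωB97M-V/def2-TZVP//B3LYP-D3(BJ)/def2-SVP in the gas phase. The blind forecast of -27.0 kcal/mol for the reaction energy in electronic energy between the separate, relaxed molecules of the two sides at ωB97M-V/def2-TZVP//B3LYP-D3(BJ)/def2-SVP in the gas phase lies 12.4 kcal/mol over the calculated value.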